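In `COC(=O)[c:8]1oc(=O)[cH:2][cH:9][cH:5]1.CO[C:4]#[C:6]C>>COC(=O)[C@@:8]12OC(=O)[C@@H:2]([CH:9]=[CH:5]1)[C:6](C)=[C:4]2OC`, the bonds that have to be made are C2-C6 and C8-C4, and no pair of bonded atoms comes apart.

As drawn, from left to right, this step is a Diels-Alder reaction of a 2-pyrone with an alkyne.

The pyrone is a six-membered ring of one oxygen atom and five carbon atoms. The ring oxygen is bonded to C8 on one side and to the carbonyl carbon on the other, and that carbonyl carbon is bonded to C2. From C2 the ring runs through C9 and C5 to C8. C2, C9 and C5 each carry one hydrogen, and C8 carries a methyl ester group. The alkyne has a methoxy group on C4 and a methyl group on C6.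

Within the pyrone, C2-C9 drops to a single bond, C5-C8 drops to a single bond, and C9-C5 rises to a double bond. C6-C4, a triple bond in the alkyne, is drawn as a double bond in the product. The product is bicyclic, with C8 and C2 as its bridgeheads. Three bridges link them: C5 and C9, C4 and C6, and the ring oxygen with the carbonyl carbon. C8 is bonded there to the ring oxygen, the ester carbon, C5 and C4, and C2 to the carbonyl carbon, C9, C6 and one hydrogen.

Nothing was optimised in a solvent model: the gas-phase geometries are kept, and the energy in such a model is computed on them as they are; one level serves throughout, B3LYP-D3(BJ)/def2-SVP, and the energies are electronic; the zero of every barrier is the separated molecules.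

From the gas phase to a conductor-like polarizable continuum model of toluene this step's barrier goes from 17.9 kcal/mol to 18.5 kcal/mol; that makes a shift of +0.6 kcal/mol.

Taking the 389 counted steps of the class together, a median shift of +0.7 kcal/mol is found, and a span of +0.3 kcal/mol to +1.2 kcal/mol for eight of ten; this step is one of the counted; it lies within that span.

If a further step of this class is in question, add 0.7 kcal/mol to the value in the gas phase, and the result estimates that step's barrier in the conductor-like model of toluene; that estimate has a margin of 0.5 kcal/mol, the farthest that the span runs from its median; that margin is on the change of medium alone; the margin of this class is larger than half of its median shift (0.5 kcal/mol against 0.7 kcal/mol): in eight of ten counted steps the barrier shifts the same way, by +0.3 kcal/mol at one end and +1.2 kcal/mol at the other.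

On the present step 17.9 kcal/mol plus 0.7 kcal/mol comes out at 18.6 kcal/mol; the barrier computed in the conductor-like model of toluene is 18.5 kcal/mol, so that 0.1 kcal/mol lies between the two, inside the margin; the barrier in the gas phase, left as it is, lies 0.6 kcal/mol from the value computed in the conductor-like model of toluene.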